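I start with what the forecaster could see. It had the drawn structures, the list of bonds that change, the level and the medium. It had no energy, no length, no bond order. So I put myself in that seat and read the drawing.

The reactant is `C[C:7](C)([C:6]#[N:8])[CH2:4][CH3:3]`. C7 carries two methyl groups, the cyano group through C6, and an ethyl arm that begins at C4. H3 sits on C3, the outer carbon of that arm. The products are `[CH2:3]=[CH2:4]` and `C[C:7](C)=[C:6]=[NH:8]`. I go through the bonds one at a time. N8-H3 forms. C3-H3 breaks. C4-C7 breaks. C3-C4 rises to a double bond. C7-C6 rises to a double bond. C6-N8 drops to a double bond. I count the reacting atoms: H3, C3, C4, C7, C6, N8. They close a ring of six atoms at the transition state. That much is on the page for anyone.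

Now the forecaster's line of thought. The forecaster pictured the hydrogen passing to nitrogen while the ethyl arm comes away, in one cyclic motion. It reasoned that the nitrile nitrogen would be a reluctant taker of a hydrogen held by carbon. It thought that the cumulated product should lie high in energy above the nitrile. The forecaster concluded that the barrier should therefore exceed that of an ordinary hydrocarbon case of the same type. It reasoned that the bond between two saturated carbons would add to the cost. The forecaster thought that the two methyl groups on C7 might give some relief by supporting the growing double bond there, but it judged that this would leave the overall cost high. The forecaster inferred that the transition state should be late. It expected the old bond from carbon to hydrogen to be much stretched there, and it expected the new bond from nitrogen to hydrogen to be fairly short already.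

That is the forecast. I commit to it and move to the calculation, geometry first.

Where is H3 at the saddle point? I take its old partner as the starting question. In the optimised structures I find C3-H3 measuring 1.10 Å at the reactant end of the path and then C3-H3 measuring 1.47 Å at the transition state. On that distance, the forecast of 1.40 Å for C3-H3 is 0.07 Å shorter than the calculated value and counts as a hit.

Next, the new partner of H3. The same saddle point has N8-H3 measuring 1.23 Å, and the path ends with N8-H3 measuring 1.03 Å at the product end of the path. The blind forecast of 1.28 Å for N8-H3 at the transition state is 0.05 Å longer than the calculated value and counts as a hit.

The third bond is the one between carbons. The computed geometries show C4-C7 measuring 1.55 Å at the reactant end of the path and C4-C7 measuring 2.34 Å at the transition state.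

Is this a proper saddle point, and what moves in it? The frequency analysis yields a single imaginary frequency of 1024i cm-1. Within that mode, C3-H3 makes up 56% of the stretching of the three forming and breaking bonds in the imaginary mode, and N8-H3 makes up 42% of the stretching of the three forming and breaking bonds in the imaginary mode. As for the carbon pair, C4-C7 makes up 2% of the stretching of the three forming and breaking bonds in the imaginary mode.

Lengths are one gauge. I want a second one, and it needs a definition: by bond order is meant the Wiberg bond order in the IAO basis, by charge the IAO charge, at B3LYP-D3(BJ)/def2-SVP. With that settled I ask how far each bond has come. N8-H3 has covered 59% of the way to its product bond order at the transition state. C3-H3 has covered 63% of the way to its product bond order. C4-C7 has covered 66% of the way to its product bond order. The bonds that only change order are there as well: the calculation has C3-C4 with a bond order of 1.52, C7-C6 with a bond order of 1.46 and C6-N8 with a bond order of 2.32. Over the three that form or break, the three forming and breaking bonds have made 63% of their change in bond order on average. Turning to where that places the saddle point on the path: the blind forecast that the transition state would be late holds: the transition state is late.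

Now the energies. One convention before any value: unless something else is named, an energy here is an electronic energy at ωB97M-V/def2-TZVP on geometries from B3LYP-D3(BJ)/def2-SVP in the gas phase, and a barrier is counted from the minimum at the reactant end of the path. From one end of the path to the other, the computation returns a 50.6 kcal/mol reaction energy in electronic energy between the minima at the two ends of the path at ωB97M-V/def2-TZVP//B3LYP-D3(BJ)/def2-SVP in the gas phase. The climb itself is the remaining question. The calculation arrives at a barrier in electronic energy above the minimum at the reactant end of the path at ωB97M-V/def2-TZVP//B3LYP-D3(BJ)/def2-SVP in the gas phase that comes to 71.5 kcal/mol. For this height, the blind forecast of 66.0 kcal/mol for the barrier in electronic energy above the minimum at the reactant end of the path at ωB97M-V/def2-TZVP//B3LYP-D3(BJ)/def2-SVP in the gas phase lies 5.5 kcal/mol under the calculated value.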